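Which bonds change in `O=C1CC/[N+:3](=[CH:5]\C2CCC2)[N-:2]1.[CH2:8]=[O:1]>>O=C1CC[N:3]2[C@@H:5](C3CCC3)[CH2:8][O:1][N:2]12`? C5-C8 and N2-O1 form, C5-N3 drops to a single bond, and C8-O1 drops to a single bond. The ring of `O=C1CC/[N+:3](=[CH:5]\C2CCC2)[N-:2]1` has five atoms. N2 carries the formal negative charge, N3 the formal positive one, and C5 bears the cyclobutyl group. C8 is the methylene end of `[CH2:8]=[O:1]`, and O1 is its oxygen. The new ring in `O=C1CC[N:3]2[C@@H:5](C3CCC3)[CH2:8][O:1][N:2]12` runs through N2, N3, C5, C8 and O1, and the drawing of that product has no formal charges left.

The step drawn here, read from left to right, is a 1,3-dipolar cycloaddition of an azomethine imine to a carbonyl group. This way round is one of two ways in which these two partners could add; calculation alone does not settle which way such partners take in an experiment.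

Open questions for these notes: how high is the saddle point, how does that number move from one kind of energy to the next, and where does the step end up?

For the baseline, what follows is electronic energy at ωB97M-V/def2-TZVP on geometries from B3LYP-D3(BJ)/def2-SVP in the gas phase, with each barrier counted from the separated molecules, wherever nothing else is named. On that footing the saddle point stands at a barrier of 15.2 kcal/mol in electronic energy above the separated molecules at ωB97M-V/def2-TZVP//B3LYP-D3(BJ)/def2-SVP in the gas phase.

Now go through the kinds of energy one at a time. Vibrations enter with the zero-point term, and the calculation places the step at a barrier of 18.0 kcal/mol in electronic energy with zero-point energy above the separated molecules at ωB97M-V/def2-TZVP//B3LYP-D3(BJ)/def2-SVP in the gas phase.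

The enthalpy of activation is the heat content of the saddle point minus that of the separated reactants, at constant pressure, with zero-point and thermal motion counted in. For this step the value is a barrier of 16.6 kcal/mol in enthalpy above the separated molecules at ωB97M-V/def2-TZVP//B3LYP-D3(BJ)/def2-SVP in the gas phase.

Free energy is the next kind to look at. The harmonic treatment at the pressure reference comes out as a barrier of 30.5 kcal/mol in free energy (harmonic, 1 atm) above the separated molecules at ωB97M-V/def2-TZVP//B3LYP-D3(BJ)/def2-SVP in the gas phase.

What about the low modes? Their separate treatment, at the same pressure reference, leaves a barrier of 30.2 kcal/mol in free energy (low modes after Grimme, 1 atm) above the separated molecules at ωB97M-V/def2-TZVP//B3LYP-D3(BJ)/def2-SVP in the gas phase.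

The standard state is the remaining switch. Going back to harmonic modes, the molar reference gives a barrier of 28.6 kcal/mol in free energy (harmonic, 1 M) above the separated molecules at ωB97M-V/def2-TZVP//B3LYP-D3(BJ)/def2-SVP in the gas phase. With the low modes treated separately as well, the molar figure is a barrier of 28.3 kcal/mol in free energy (low modes after Grimme, 1 M) above the separated molecules at ωB97M-V/def2-TZVP//B3LYP-D3(BJ)/def2-SVP in the gas phase.

Where does the step lead?

The step has a reaction energy of 11.8 kcal/mol in electronic energy between the minima at the two ends of the path at ωB97M-V/def2-TZVP//B3LYP-D3(BJ)/def2-SVP in the gas phase.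

The path shows a reaction energy of 18.7 kcal/mol in electronic energy between the minima at the two ends of the path at B3LYP-D3(BJ)/def2-SVP in the gas phase.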